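The reactant `[H]/[N:4]=[C:8](\C)[N:6]=[C:5](C)C` is an open chain of four reacting atoms: N4, C8, N6 and C5. N4 carries a hydrogen and is drawn with a double bond to C8. C8 bears one methyl group and is joined by a single bond to N6. N6 is drawn with a double bond to C5, and C5 carries two methyl groups. In the product `CC1=NC(C)(C)N1` these four atoms make up a ring of four.

Which bonds must change? The two ends of the chain are joined: C5-N4 forms, and this is the only new bond. C5-N6 drops to a single bond, C8-N6 rises to a double bond, and C8-N4 drops to a single bond. The hydrogen remains on N4, and each methyl group remains on its carbon.

What would one expect from the structures alone? The forecaster reasoned that the closure trades a conjugated chain for a small ring, so that the reaction should cost energy. It reasoned that the new bond would have to be close to complete at the top of the path, so the transition state should look like the product. The forecaster thought that the chain would have to twist to bring its ends together, and it expected this to put the barrier above that of ordinary intramolecular additions. Since one bond forms and no proton moves, the forecaster expected a path without a pause.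

Two conventions come ahead of the numbers. For the energies, energies are given in electronic energy at B3LYP-D3(BJ)/def2-SVP in the gas phase, unless something else is named, and a barrier is counted from the minimum at the reactant end of the path. For the bonds, the charges are IAO charges and the bond orders are of Wiberg's kind, in the IAO basis.

Where do the two chain ends stand at the top of the path? The thing to look at is the gap between C5 and N4, and the calculation gives it as follows: 49% into the stretch of the path in which the bonds change, the electronic energy at B3LYP-D3(BJ)/def2-SVP in the gas phase stands at 35.0 kcal/mol above the minimum at the reactant end of the path; C5-N4 is 2.07 Å long (bond order 0.41).

How high is the climb? The calculation gives a 35.0 kcal/mol barrier in electronic energy above the minimum at the reactant end of the path at B3LYP-D3(BJ)/def2-SVP in the gas phase. On the same geometries it gives a 34.3 kcal/mol barrier in electronic energy above the minimum at the reactant end of the path at ωB97M-V/def2-TZVP//B3LYP-D3(BJ)/def2-SVP in the gas phase. On the height: the blind forecast of 38.0 kcal/mol for the barrier in electronic energy above the minimum at the reactant end of the path at B3LYP-D3(BJ)/def2-SVP in the gas phase came out 3.0 kcal/mol too high.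

Where does the transition state lie among the bond changes? On its position: the blind forecast that the transition state would be late does not hold: judged by how far the bond changes have come, the transition state is central.

What remains to be seen beyond the top is how the ring looks near the end of the stretch, again through the distance between C5 and N4 and its bond order. By the calculation, 98% into the stretch of the path in which the bonds change, the electronic energy at B3LYP-D3(BJ)/def2-SVP in the gas phase stands at 17.5 kcal/mol above the minimum at the reactant end of the path; C5-N4 is 1.63 Å long (bond order 0.87).

Does the path pause anywhere between the two ends? On its shape: the blind forecast that the path would run in one stage holds: the path runs in one stage.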